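`CC[C:8]#[N+:5][O-:6].O=C/[CH:3]=[CH:2]/c1ccco1`

Notes to self on what "the barrier" means for this cycloaddition. Bonds to track: C8-C2 forms and O6-C3 forms, between `CC[C:8]#[N+:5][O-:6]` and `O=C/[CH:3]=[CH:2]/c1ccco1`. In the drawn structures the triple bond C8-N5 drops to a double bond, and the double bond C2-C3 drops to a single bond. The product is `CC[C:8]1=[N:5][O:6][C@@H:3](C=O)[C@@H:2]1c1ccco1`, where C8, N5, O6, C3 and C2 make up the new ring; the ethyl group stays on C8, the furyl group on C2 and the aldehyde group on C3. At the saddle point the reacting atoms form a ring of five atoms, and the aldehyde's carbonyl group is s-cis to the reacting double bond C2-C3.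

Questions to keep open: how high is the climb to this one saddle point, and how does the answer depend on the kind of energy quoted and on the level used for it?

Reminder before any number comes in, on the treatment of low modes after Grimme: the entropy of each vibration is placed between the harmonic-oscillator value and the free-rotor value, sliding toward the rotor as the vibration gets softer, while zero-point energy and enthalpy are kept harmonic.

Convention for these notes: unless something else is named, an energy here is an electronic energy at ωB97M-V/def2-TZVP on geometries from B3LYP-D3(BJ)/def2-SVP in the gas phase, and a barrier is counted from the separated molecules. For the bare climb the calculation gives a barrier of 12.3 kcal/mol in electronic energy above the separated molecules at ωB97M-V/def2-TZVP//B3LYP-D3(BJ)/def2-SVP in the gas phase.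

Now the kinds of energy, one at a time. With vibrational ground-state energy included I get a barrier of 13.2 kcal/mol in electronic energy with zero-point energy above the separated molecules at ωB97M-V/def2-TZVP//B3LYP-D3(BJ)/def2-SVP in the gas phase. The thermal step beyond that leads to a barrier of 12.6 kcal/mol in enthalpy above the separated molecules at ωB97M-V/def2-TZVP//B3LYP-D3(BJ)/def2-SVP in the gas phase. What happens on the way to free energy? As computed, going from electronic energy to free energy (harmonic, 1 atm) at B3LYP-D3(BJ)/def2-SVP in the gas phase raises the barrier, counted from the separated molecules, by 14.1 kcal/mol. The number itself is a barrier of 26.4 kcal/mol in free energy (harmonic, 1 atm) above the separated molecules at ωB97M-V/def2-TZVP//B3LYP-D3(BJ)/def2-SVP in the gas phase.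

With the soft vibrations handled as in the reminder above, the optimised structures yield a barrier of 27.1 kcal/mol in free energy (low modes after Grimme, 1 atm) above the separated molecules at ωB97M-V/def2-TZVP//B3LYP-D3(BJ)/def2-SVP in the gas phase. Then the standard state: the harmonic version becomes a barrier of 24.6 kcal/mol in free energy (harmonic, 1 M) above the separated molecules at ωB97M-V/def2-TZVP//B3LYP-D3(BJ)/def2-SVP in the gas phase. With both changes applied, the result is a barrier of 25.2 kcal/mol in free energy (low modes after Grimme, 1 M) above the separated molecules at ωB97M-V/def2-TZVP//B3LYP-D3(BJ)/def2-SVP in the gas phase.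

Next, the level of theory, keeping the kind of energy fixed. What does each level say for identical structures? Side by side, on the geometries optimised at B3LYP-D3(BJ)/def2-SVP, the saddle point's and those of the minima on both sides, the barrier in electronic energy above the separated molecules in the gas phase comes to 8.3 kcal/mol at B3LYP-D3(BJ)/def2-SVP, 16.3 kcal/mol at M06-2X/def2-TZVP, 8.0 kcal/mol at PBE0-D3(BJ)/def2-SVP, 15.2 kcal/mol at ωB97X-D/def2-TZVP and 12.3 kcal/mol at ωB97M-V/def2-TZVP. Against the level that made the geometries, the shifts go one by one. To begin, going from B3LYP-D3(BJ)/def2-SVP to PBE0-D3(BJ)/def2-SVP//B3LYP-D3(BJ)/def2-SVP, in electronic energy in the gas phase, moves the barrier, counted from the separated molecules, by 0.4 kcal/mol, which counts as about the same. Next, going from B3LYP-D3(BJ)/def2-SVP to ωB97X-D/def2-TZVP//B3LYP-D3(BJ)/def2-SVP, in electronic energy in the gas phase, raises the barrier, counted from the separated molecules, by 6.8 kcal/mol. And finally, going from B3LYP-D3(BJ)/def2-SVP to M06-2X/def2-TZVP//B3LYP-D3(BJ)/def2-SVP, in electronic energy in the gas phase, raises the barrier, counted from the separated molecules, by 8.0 kcal/mol.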